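`CCOC(=O)/[CH:8]=[CH:4]\[CH2:3][N:6]=[N+:9]=[N-:1]>>CCOC(=O)[C@@H:8]([CH:4]=[CH2:3])[N:1]=[N+:9]=[N-:6]`

`c1ccc(/[CH:8]=[CH:4]\[CH2:3][N:6]=[N+:9]=[N-:1])cc1>>c1ccc([C@H:8]([N:1]=[N+:9]=[N-:6])[CH:4]=[CH2:3])cc1`

The two reactions shown share their class: either one, taken from left to right as drawn, is a [3,3]-sigmatropic shift of an allylic azide (Winstein rearrangement).

Both reactions start from one molecule and end in one molecule, with the same atoms on each side, and the labels mean the same thing in both members. On the left-hand side of each stands an allylic azide: N6 of the azide chain N6, N9, N1 is bonded to the methylene carbon C3, C3 to C4, and C4 carries a double bond to C8. On the right-hand side the chain is attached at its other end: N1 is bonded to C8, N6 is the free terminal nitrogen, and C4 and C3 make up a vinyl group on C8. The new bond is N1-C8; N6-C3 is lost. C3-C4 rises to a double bond and C4-C8 drops to a single bond. C3 ends as a terminal methylene carbon, and C8 ends as a stereocentre holding one hydrogen, N1, C4 and the varied group. That group is the one change between the members: the ethoxycarbonyl member has an ethoxycarbonyl group, bonded through its carbonyl carbon, and the phenyl member has a phenyl ring. On both sides of both reactions it sits directly on C8, one of the atoms whose bonds change, two bonds away from C3.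

One definition serves both members: right-hand side less left-hand side, taken between the reactant and the product, each at its lowest located minimum; the four numbers rest on the structures optimised at B3LYP-D3(BJ)/def2-SVP; the four reaction energies are electronic energies, computed for the gas phase; two reaction energies within 1.0 kcal/mol of each other are too close to call; otherwise the more negative one is named as the lower. The ethoxycarbonyl member's reaction energy at B3LYP-D3(BJ)/def2-SVP amounts to 4.7 kcal/mol, the phenyl member's to 1.9 kcal/mol: the phenyl member is lower in reaction energy by 2.8 kcal/mol. The reaction energies at B3LYP-D3(BJ)/def2-TZVP are 4.1 kcal/mol (the ethoxycarbonyl member) and 1.8 kcal/mol (the phenyl member), so that the phenyl member lies 2.3 kcal/mol lower. The difference, the phenyl member's reaction energy less the ethoxycarbonyl member's, is what a formal exchange would cost or give: the phenyl member's reaction forwards together with the ethoxycarbonyl member's backwards. The shifts from B3LYP-D3(BJ)/def2-SVP to B3LYP-D3(BJ)/def2-TZVP are -0.6 kcal/mol (the ethoxycarbonyl member) and -0.1 kcal/mol (the phenyl member); the difference was -2.8 kcal/mol and becomes -2.3 kcal/mol: a change of 0.5 kcal/mol. The count for this class covers 106 pairs built from 82 reactions: this change of level shifts a reaction energy by 0.3 kcal/mol and the difference within a pair by 0.4 kcal/mol, median sizes; in eight pairs out of ten the difference changes by at most 0.9 kcal/mol; a lower member is named at B3LYP-D3(BJ)/def2-SVP in 82 pairs; at B3LYP-D3(BJ)/def2-TZVP that member stays lower in 80, gives way in none, and the call is too close in 2; this pair is part of that count. If a further pair from the class is to be judged, the difference at B3LYP-D3(BJ)/def2-TZVP can be put equal to the one at B3LYP-D3(BJ)/def2-SVP, a rule that is off by 0.9 kcal/mol or less eight times out of ten; of the 82 ranked pairs the ranking survives in 80; here the difference is no steadier than a single reaction energy, whose median shift is 0.3 kcal/mol against 0.4 kcal/mol; what is measured is the change of level, not the error of either level. Carried over unchanged, this pair's difference would be off by 0.5 kcal/mol, within the 0.9 kcal/mol allowed; the phenyl member stays the lower member, at B3LYP-D3(BJ)/def2-SVP and at B3LYP-D3(BJ)/def2-TZVP.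

How often such an estimate holds was counted on some computed cases of the class; for further cases it may hold less often.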